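`C[n:9]1[n:5][n:1][c:3](C2CC2)[n:4]1`

On the board we have a methyl group on N9 and a cyclopropyl group on C3, and both of these atoms are joined to N4. N5 and N1 are bonded to each other, with N5 also joined to N9 and N1 also joined to C3. We are looking at a five-membered ring of four nitrogens and one carbon, and the step as drawn is `C[n:9]1[n:5][n:1][c:3](C2CC2)[n:4]1>>C[N-:9][N+:4]#[C:3]C1CC1.[N:5]#[N:1]`.

As drawn, from left to right, this step is a loss of dinitrogen from a 2,5-disubstituted tetrazole to a nitrile imine.

Two bonds break, C3-N1 and N9-N5. The pair N5 and N1 leaves as dinitrogen, and N4 stays joined to both N9 and C3.

What should we make of this from the structures alone? The forecaster argued that rings of this type should release dinitrogen only on strong heating, and it judged its barrier from that. It reasoned that the cyclopropyl and methyl groups should pull that estimate slightly down. In the forecaster's view N9-N5 would break before C3-N1. The forecaster argued that a nitrogen-nitrogen single bond should be the weaker one in the ring, and that C3-N1 should keep partial double-bond character. It expected the two cleavages to stand apart on the path, which would give two stages through a single saddle. The forecaster reasoned that giving up the ring and forming a nitrile imine would cost about what dinitrogen repays. It concluded that the transition state should lie midway between the two ends, central on the path.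

Now we walk along the path. For the energies, what follows is electronic energy at B3LYP-D3(BJ)/def2-SVP in the gas phase wherever nothing else is named, with each barrier counted from the minimum at the reactant end of the path. Bond orders are Wiberg bond orders in the IAO basis and charges are IAO charges.

Let us keep our eyes on N9-N5 and C3-N1. 26% into the stretch of the path in which the bonds change, the electronic energy at B3LYP-D3(BJ)/def2-SVP in the gas phase stands at 30.5 kcal/mol above the minimum at the reactant end of the path; C3-N1 is 1.42 Å long (bond order 1.11), N9-N5 is 1.80 Å long (0.77).

Do C3-N1 and N9-N5 change together or one after the other? The blind forecast that N9-N5 would change before C3-N1 along the path has the numbers leaning in its favour: they put N9-N5 ahead early on, though not by enough on every measure for a firm call. On the shape of the path, the forecast that the path would run in two stages does not hold: the path has a single stage.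

Where does the transition state lie? The transition state comes at 55% of the stretch of the path in which the bonds change. The blind forecast that the transition state would be central does not hold: the two breaking bonds have made 68% of their change in bond order at the transition state, on average: by that measure (under 40% early, over 60% late) it is late; where it lies on the way, in per cent of the stretch, is another measure.

How high is that saddle? The calculation gives a barrier of 50.8 kcal/mol in electronic energy above the minimum at the reactant end of the path at ωB97M-V/def2-TZVP//B3LYP-D3(BJ)/def2-SVP in the gas phase. The path itself has a barrier of 44.2 kcal/mol in electronic energy above the minimum at the reactant end of the path at B3LYP-D3(BJ)/def2-SVP in the gas phase. The blind forecast of 40.0 kcal/mol for the barrier in electronic energy above the minimum at the reactant end of the path at B3LYP-D3(BJ)/def2-SVP in the gas phase was 4.2 kcal/mol too low.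

Next we return to N9-N5 and C3-N1. 99% into the stretch of the path in which the bonds change, the electronic energy at B3LYP-D3(BJ)/def2-SVP in the gas phase stands at 31.9 kcal/mol above the minimum at the reactant end of the path; C3-N1 is 2.42 Å long (bond order 0.08), N9-N5 is 2.53 Å long (0.08). The point at 99% of that stretch is not the path's end: its energy stands 7.0 kcal/mol above the minimum at the product end of the path. The step carries a 24.9 kcal/mol reaction energy in electronic energy between the minima at the two ends of the path at B3LYP-D3(BJ)/def2-SVP in the gas phase. In electronic energy at this level, the step lies further uphill than the near balance of cost and repayment that the forecaster expected.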